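How much does it cost to break the one carbon-carbon bond in this three-membered ring? The step as drawn is `N#C[C:6]1(C#N)[CH2:2][N:4]1c1ccc(-c2ncco2)cc1>>N#C[C-:6](C#N)[N+:4](c1ccc(-c2ncco2)cc1)=[CH2:2]`. As drawn, from left to right, this step is a ring opening of an aziridine to an azomethine ylide.

I start with what the drawing tells me. On the left, C6, C2 and N4 make up a three-membered ring. C6 carries two cyano groups, C2 is a plain methylene with two hydrogens, and N4 carries a benzene ring, which in turn bears a five-membered ring holding one nitrogen and one oxygen. On the right, the three-membered ring is gone. C6-C2 breaks, and N4-C2 rises to a double bond. The drawing puts a plus charge on N4 and a minus charge on C6, the carbon with both cyano groups.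

A word on the measures used below: the bond orders are of Wiberg's kind, in the IAO basis and the charges are IAO charges, at B3LYP-D3(BJ)/def2-SVP.

That leaves a few things to check, and the number I care about most comes last. How long is the breaking bond at the transition state? How much of the new double bond is there by then? Does the minus charge of the drawing show up on C6 yet? Where between the two ends does the transition state lie?

The distances come first. The calculation has a C6-C2 distance of 1.52 Å at the reactant end of the path and a C6-C2 distance of 2.01 Å at the transition state. The ring bonds at C2 show a bond order of 0.51 for C6-C2 and a bond order of 1.23 for N4-C2. C6-C2 has covered 58% of the way to its product bond order.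

Now the charges, starting at the carbon that holds the minus sign in the drawing. C6 carries 0.05 e on C6 at the reactant end of the path and then -0.04 e on C6 at the transition state. At the other end of the breaking bond, C2 carries -0.12 e on C2 at the reactant end of the path and then -0.10 e on C2 at the transition state.

Where does that place the saddle point on the path? The transition state is central, and along the path the bonds change in one stage.

Now for the cost. For the energies, barriers are counted from the reactant at its lowest located minimum; unless something else is named they are given in electronic energy, in the gas phase, at PBE0-D3(BJ)/def2-TZVP//B3LYP-D3(BJ)/def2-SVP. Getting over the top takes a 28.7 kcal/mol barrier in electronic energy above the reactant at its lowest located minimum at PBE0-D3(BJ)/def2-TZVP//B3LYP-D3(BJ)/def2-SVP in the gas phase. The step ends with a 3.5 kcal/mol reaction energy in electronic energy between the separate, relaxed molecules of the two sides at PBE0-D3(BJ)/def2-TZVP//B3LYP-D3(BJ)/def2-SVP in the gas phase.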